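The forecaster had the two drawn reactants, `C=[CH:4][NH:7]C` and `N[CH:5]=[O:2]`, the drawn product `C=[CH:4][O:2][CH:5](N)[NH:7]C`, and the list of bonds that change. It had no geometry and no energy of any kind.

What the drawings say is quickly told. In the reactants N7 is bonded to C4, the inner carbon of a vinyl group, and it also carries a methyl group and a hydrogen. C5 is the carbonyl carbon of the other molecule, double-bonded to O2 and carrying an amino group. In the product N7 is bonded to C5, and O2 bridges C4 and C5. Two bonds are made: N7-C5 forms and C4-O2 forms. N7-C4 breaks, and C5-O2 drops to a single bond. The four reacting atoms C4, N7, C5 and O2 form a ring of four at the saddle point.

From this the forecaster reasoned toward a barrier. It argued that a four-membered ring would oblige N7 to hold on to two carbons at once with poor overlap. It expected the vinyl amine to give up the donation of N7 into its double bond, and it expected the amide to give up its own delocalisation as C5 pyramidalises. The forecaster mistakenly thought the amino group on C5 would ease the new bond to N7 somewhat (that group in fact donates into the carbonyl and makes C5 less electrophilic), and it thought the methyl group would make N7 a reasonable nucleophile. It saw nothing that would make such a four-centre exchange cheap, so it expected a costly step.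

For the look of the transition state the forecaster reasoned from the two sides. It judged that trading a carbonyl double bond and the vinyl amine for the product should cost energy, so it expected a late saddle point. Accordingly it pictured N7-C4 as already stretched a long distance and expected N7-C5 to be fairly advanced.

Now the calculation, geometry first. The ring at the saddle point shows 1.51 Å for N7-C5 and 1.68 Å for C4-O2 and 1.69 Å for N7-C4 at the transition state. A word on the bookkeeping for bonds: charges are IAO charges and bond orders are Wiberg bond orders in the IAO basis, at B3LYP-D3(BJ)/def2-SVP on the data set's geometries. For the two bonds at nitrogen the calculation gives a bond order of 0.86 for N7-C5 at the transition state and a bond order of 0.65 for N7-C4. The new bond to oxygen has a bond order of 0.60 for C4-O2, and the former carbonyl bond has a bond order of 1.04 for C5-O2. On how far each has come: N7-C5 has made 82% of its change in bond order, C4-O2 has made 54% of its change in bond order, and N7-C4 has made 45% of its change in bond order. Over the set, on average the three forming and breaking bonds stand at 60% of their change in bond order. Comparing the two bonds at nitrogen, at the transition state, N7-C4 is less advanced than N7-C5.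

Next the energies, and their convention: barriers are counted from the separate reactants, each as the data set optimised it on its own; unless something else is named they are given in electronic energy, in the gas phase, at B3LYP-D3/TZVP. The energies are the RGD1 data set's own, at B3LYP-D3/TZVP; the set assigned the saddle point to this reaction with a trained classifier and reports no path followed from it at a DFT level; bond orders and charges are ours, at B3LYP-D3(BJ)/def2-SVP on the data set's geometries. The calculation gives a barrier of 63.2 kcal/mol in electronic energy at B3LYP-D3/TZVP in the gas phase (above the separate reactants, each as the data set optimised it on its own). Between the two sides it gives a reaction energy of 10.8 kcal/mol in electronic energy at B3LYP-D3/TZVP in the gas phase (between the molecules of the two sides, each as the data set optimised it on its own). For the way back it gives a reverse barrier of 52.5 kcal/mol in electronic energy at B3LYP-D3/TZVP in the gas phase (above the product as the data set optimised it on its own).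

That leaves the verdicts, item by item. On the height of the climb, the blind forecast of 48.0 kcal/mol for the barrier in electronic energy at B3LYP-D3/TZVP in the gas phase (above the separate reactants, each as the data set optimised it on its own) came out 15.2 kcal/mol too low. On the position of the saddle point, the blind forecast that the transition state would be late holds: this is a late transition state. On the new bond at nitrogen, the blind forecast of 1.70 Å for N7-C5 at the transition state came out 0.19 Å too long. On the bond that nitrogen gives up, the forecast of 2.00 Å for N7-C4 came out 0.31 Å too long.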